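`c1cc(-c2ccoc2)[n:4][c:2]([N:7]=[N+:9]=[N-:8])c1>>c1cc(-c2ccoc2)[n:4]2[n:8][n:9][n:7][c:2]2c1`

`N#Cc1cccc(-c2ccc[c:2]([N:7]=[N+:9]=[N-:8])[n:4]2)c1>>N#Cc1cccc(-c2ccc[c:2]3[n:7][n:9][n:8][n:4]23)c1`

As drawn, from left to right, either reaction is an azide-tetrazole ring closure.

Same core in the 3-furyl member and the 3-cyanophenyl member: a pyridine ring with an azide group on C2, the carbon bonded to the ring nitrogen N4. The azide chain runs from C2 through N7 and N9 to the terminal N8, with a formal plus charge on N9 and a formal minus charge on N8. The labels are the same in both members, so one account of the bonds covers both. The new bond is N4-N8, from the ring nitrogen to the end of the azide chain. Nothing breaks as drawn. C2-N7 gains double-bond character, and the drawn product carries no formal charges. Each product is a fused bicycle: a tetrazole ring, with four nitrogens and one carbon, shares an edge with the six-membered ring. Its ring atoms are C2, N7, N9, N8 and N4.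

The one changed group sits on the ring carbon on the other side of N4 from C2. It is attached next to N4, an atom that gains a bond, and stands on neither of the atoms of the new bond. In the 3-furyl member it is a furan ring, bonded through a carbon that has no bond to the furan oxygen. In the 3-cyanophenyl member it is a benzene ring with a cyano group meta to the bond that joins it to the pyridine ring.

The geometries come from B3LYP-D3(BJ)/def2-SVP for both levels; which barrier is the lower is said only for gaps over 1.0 kcal/mol; the barriers are told in electronic energy, in the gas phase; for either member a barrier is the height above the reactant at its lowest located minimum.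

At B3LYP/def2-SVP, the 3-furyl member has a barrier of 20.7 kcal/mol and the 3-cyanophenyl member one of 22.3 kcal/mol, a gap of 1.6 kcal/mol with the 3-furyl member as the lower.

The 3-furyl member comes to a barrier of 19.6 kcal/mol at B3LYP-D3(BJ)/def2-SVP, the 3-cyanophenyl member to one of 21.3 kcal/mol; the gap is 1.7 kcal/mol, and the lower barrier is the 3-furyl member's.

The 3-furyl member's barrier moves by -1.1 kcal/mol from B3LYP/def2-SVP to B3LYP-D3(BJ)/def2-SVP, the 3-cyanophenyl member's by -1.0 kcal/mol; with its sign, as the 3-cyanophenyl member's barrier less the 3-furyl member's, the gap reads +1.6 kcal/mol and then +1.7 kcal/mol: a move of 0.1 kcal/mol.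

For the 424 pairs counted in this class, which 368 reactions make up, a single barrier moves by a median of 0.6 kcal/mol, the gap of a pair by a median of 0.1 kcal/mol, signs left aside; eight of ten gaps keep within 0.1 kcal/mol; among the 86 pairs with a called gap at B3LYP/def2-SVP the order is the same at B3LYP-D3(BJ)/def2-SVP for 79, the other way round for none and too close to call for 7; the count holds this pair too.

As for a further pair of this class, the gap at B3LYP/def2-SVP carries over to B3LYP-D3(BJ)/def2-SVP as it is, within 0.1 kcal/mol in eight cases of ten; a single barrier is another matter: its median move, 0.6 kcal/mol, is at least twice the gap's, 0.1 kcal/mol; none of these numbers says how accurate either level is.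

Here the gap moves by 0.1 kcal/mol and so lies within the 0.1 kcal/mol that eight of ten keep; and the order stands: the lower barrier is the 3-furyl member's at B3LYP/def2-SVP and at B3LYP-D3(BJ)/def2-SVP.

How often such an estimate holds was counted on some computed cases of the class; for further cases it may hold less often.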